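`C[Se@@:7]([CH2:1][C:2](c1cccc(F)c1)=[CH2:9])=[O:5]`

Look first at what sits around the reacting atoms. Se7 carries a methyl group, the oxygen O5 on a double bond, and the methylene carbon C1. C1 is joined to C2, and C2 bears a phenyl ring with a fluorine in the meta position. C2 is also double-bonded to the terminal methylene C9. Here is the step as drawn: `C[Se@@:7]([CH2:1][C:2](c1cccc(F)c1)=[CH2:9])=[O:5]>>C[Se:7][O:5][CH2:9][C:2](c1cccc(F)c1)=[CH2:1]`.

The step drawn here, read from left to right, is a [2,3]-sigmatropic rearrangement of an allylic sulfoxide or selenoxide (the Mislow-Evans type).

Which bonds change? C9-O5 forms and C1-Se7 breaks. C2-C1 rises to a double bond, C9-C2 drops to a single bond, and Se7-O5 drops to a single bond. At the transition state the reacting atoms form a ring of five atoms.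

What would you forecast from the structures alone? The forecaster reasoned that the polarized selenium-oxygen bond would make O5 strongly nucleophilic. It reasoned that carbon-selenium bonds would be weak and that breaking C1-Se7 would cost little. The forecaster expected a low barrier with a weak bond broken and a strong one formed. It expected the step to run downhill because the selenoxide should be a high-energy species and the new carbon-oxygen bond should be strong.

So how high is the barrier? Let us fix our ground.

The setting, unless another is named: electronic energy, ωB97M-V/def2-TZVP//B3LYP-D3(BJ)/def2-SVP, the gas phase, with a barrier measured from the reactant at its lowest located minimum.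

For the saddle point, the calculation finds a barrier of 15.6 kcal/mol at ωB97M-V/def2-TZVP//B3LYP-D3(BJ)/def2-SVP in the gas phase, in electronic energy, above the reactant at its lowest located minimum.

The blind forecast of 15.0 kcal/mol for the barrier in electronic energy above the reactant at its lowest located minimum at ωB97M-V/def2-TZVP//B3LYP-D3(BJ)/def2-SVP in the gas phase lies 0.6 kcal/mol under the calculated value and counts as a hit.

Now walk through the kinds of energy with me. Zero-point energy comes next, with a barrier of 15.2 kcal/mol at ωB97M-V/def2-TZVP//B3LYP-D3(BJ)/def2-SVP in the gas phase, in electronic energy with zero-point energy, above the reactant at its lowest located minimum. Enthalpy brings a barrier of 14.8 kcal/mol at ωB97M-V/def2-TZVP//B3LYP-D3(BJ)/def2-SVP in the gas phase, in enthalpy, above the reactant at its lowest located minimum. Free energy gives a barrier of 15.9 kcal/mol at ωB97M-V/def2-TZVP//B3LYP-D3(BJ)/def2-SVP in the gas phase, in free energy (harmonic, 1 atm), above the reactant at its lowest located minimum.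

What about the low modes? Their treatment gives a barrier of 15.8 kcal/mol at ωB97M-V/def2-TZVP//B3LYP-D3(BJ)/def2-SVP in the gas phase, in free energy (low modes after Grimme, 1 atm), above the reactant at its lowest located minimum.

And what is a standard state? The standard state is the reference concentration to which a free energy of dissolved species is referred. Switch the reference and you get a barrier of 15.9 kcal/mol at ωB97M-V/def2-TZVP//B3LYP-D3(BJ)/def2-SVP in the gas phase, in free energy (harmonic, 1 M), above the reactant at its lowest located minimum. The low-mode variant comes to a barrier of 15.8 kcal/mol at ωB97M-V/def2-TZVP//B3LYP-D3(BJ)/def2-SVP in the gas phase, in free energy (low modes after Grimme, 1 M), above the reactant at its lowest located minimum.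

Where does the step lead? The geometry level offers a reaction energy of -19.3 kcal/mol at B3LYP-D3(BJ)/def2-SVP in the gas phase, in electronic energy, between the minima at the two ends of the path. The path ends with a reaction energy of -15.2 kcal/mol at ωB97M-V/def2-TZVP//B3LYP-D3(BJ)/def2-SVP in the gas phase, in electronic energy, between the minima at the two ends of the path. The two separate species show a reaction energy of -15.0 kcal/mol at ωB97M-V/def2-TZVP//B3LYP-D3(BJ)/def2-SVP in the gas phase, in electronic energy, between the reactant and the product, each at its lowest located minimum.

The blind forecast of -12.0 kcal/mol for the reaction energy in electronic energy between the reactant and the product, each at its lowest located minimum at ωB97M-V/def2-TZVP//B3LYP-D3(BJ)/def2-SVP in the gas phase lies 3.0 kcal/mol over the calculated value.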